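The question is which bonds change in the step `CC(=O)OC[C:1](=[CH2:9])[CH2:5][N+:3](C)(C)[O-:2]>>CC(=O)OC[C:1]([CH2:9][O:2][N:3](C)C)=[CH2:5]`, and which molecule stands on each side of it.

As drawn, from left to right, this step is a [2,3]-Meisenheimer rearrangement of an allylic amine oxide.

The bond C9-O2 has to be made and the bond C5-N3 has to be broken. The reactant, `[CH2:9]=[C:1](COC(C)=O)[CH2:5][N+:3](C)(C)[O-:2]`, is an amine oxide: N3 bears a positive formal charge and carries two methyl groups, the methylene carbon C5 and the oxygen O2, which bears a negative formal charge. C5 is joined to C1, and C1 is joined by a double bond to the methylene end C9. C1 also carries the acetoxymethyl group, a methylene linked through oxygen to an acetyl group. The product, `[CH2:5]=[C:1](COC(C)=O)[CH2:9][O:2][N:3](C)C`, is an uncharged hydroxylamine derivative: O2 is bonded to C9 on one side and to N3 on the other, and N3 carries two methyl groups. C9 is now a methylene between C1 and O2. The bond C9-C1 drops to a single bond, and the bond C1-C5 rises to a double bond. C5 is the methylene end of the product's alkene, and neither N3 nor O2 bears a formal charge there.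

The comparison is of electronic energies in the gas phase; one set of geometries, optimised at B3LYP-D3(BJ)/def2-SVP, serves both levels; each reaction energy is taken between the reactant and the product, each at its lowest located minimum.

The reaction energy of this step is -14.2 kcal/mol at B3LYP-D3(BJ)/def2-SVP, -10.5 kcal/mol at B3LYP-D3(BJ)/def2-TZVP: the reaction energy shifts by +3.7 kcal/mol.

Over 91 counted steps of this class, the same change of level shifts the reaction energy by +3.5 kcal/mol in the median, by +2.6 kcal/mol to +4.5 kcal/mol in eight of ten; this step is among those counted and lies inside that span.

For a further step of this class, add 3.5 kcal/mol to its reaction energy at B3LYP-D3(BJ)/def2-SVP to estimate the one at B3LYP-D3(BJ)/def2-TZVP; 1.0 kcal/mol is the margin (how far that span reaches from its median); it is the shift's spread that the margin measures: how near either level comes to the true value is another matter.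

Applied to this step, the rule turns -14.2 kcal/mol into -10.7 kcal/mol (plus 3.5 kcal/mol); the calculation at B3LYP-D3(BJ)/def2-TZVP has -10.5 kcal/mol; the two values lie 0.2 kcal/mol apart, inside the margin; without the median shift the two values lie 3.7 kcal/mol apart.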